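Here are the bonds that have to be made and broken, with the reacting atoms labelled: `C[CH:6]=[N+:1]=[N-:8].C1CC[C:3](=[S:7])CC1>>C[C@H:6]1[N:1]=[N:8][C:3]2(CCCCC2)[S:7]1`. The step drawn here, read from left to right, is a 1,3-dipolar cycloaddition of a diazo compound to a thiocarbonyl group. C6-S7 and N8-C3 are the two bonds that form, and no bond breaks outright as drawn. C6-N1 drops to a single bond, and S7-C3 drops to a single bond. Two molecules stand on the left. One is diazoethane: C6 carries a methyl group and one hydrogen and is double-bonded to N1, N1 carries the formal positive charge, and N8, at the end of the chain, carries the formal negative charge. The other is cyclohexanethione, a six-membered carbon ring in which C3 carries S7 as a double-bonded sulfur. One neutral molecule stands on the right, with a five-membered ring running C6, N1, N8, C3, S7 and back to C6. In that ring, N1 and N8 are joined by a double bond and carry no formal charge. C6 bears the methyl group, a hydrogen, N1 and S7, and is drawn as a stereocentre. C3 bears S7, N8 and two carbons of the six-membered ring, and it is the spiro centre shared by both rings. Electronic energies in the gas phase are used throughout; one set of geometries, optimised at B3LYP-D3(BJ)/def2-SVP, serves both levels; each reaction energy is taken between the separate, relaxed molecules of the two sides. At B3LYP-D3(BJ)/def2-SVP this step's reaction energy is -34.4 kcal/mol; at ωB97M-V/def2-TZVP it is -39.9 kcal/mol, a shift of -5.5 kcal/mol. Among the 71 steps counted for this class, the median shift is -5.2 kcal/mol and eight of ten fall between -6.2 kcal/mol and -4.2 kcal/mol; this step is among those counted and lies inside that span. As to a further step of the class, its reaction energy at B3LYP-D3(BJ)/def2-SVP less 5.2 kcal/mol stands for the one at ωB97M-V/def2-TZVP, allowing 1.0 kcal/mol (how far the span above reaches from its median); what the margin covers is the shift's spread among the counted steps, not the error of either level. This step by the rule: -34.4 kcal/mol less 5.2 kcal/mol comes to -39.6 kcal/mol; the value computed at ωB97M-V/def2-TZVP is -39.9 kcal/mol; 0.3 kcal/mol apart, inside the margin.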